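Start with the groups on the reacting atoms in `COC(=O)[C:3]#[N+:4][N-:7]C.COC[C:1]#[N:5]>>COC[c:1]1[n:7](C)[n:4][c:3](C(=O)OC)[n:5]1`. As drawn, from left to right, this step is a 1,3-dipolar cycloaddition of a nitrile imine to a nitrile.

In the nitrile imine `C[N-:7][N+:4]#[C:3]C(=O)OC`, C3 carries the ester group, a methyl ester whose carbonyl carbon is bonded straight to C3. C3 is joined by a triple bond to N4, which bears the formal plus charge and no substituent. N4 is bonded to N7, which bears the formal minus charge and a methyl group. The other reactant, `COC[C:1]#[N:5]`, is a small nitrile: C1 is joined by a triple bond to N5, and C1 also carries a methylene group bonded to the oxygen of a methoxy group. N5 is the bare end of that molecule, bonded to C1 alone.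

The chain C3, N4, N7 has two ends, C3 and N7, and the labels across the arrow show how the nitrile bridges them. The new bond C3-N5 forms between the carbon bearing the ester group and the bare nitrogen of the nitrile. The new bond N7-C1 forms between the nitrogen bearing the methyl group and the carbon bearing the methoxymethyl group. Two bonds form and none breaks as drawn. C3-N4 and N5-C1, triple bonds in the reactants, each stand in the product as a ring bond. At the saddle point the reacting atoms form a ring of five atoms. The product is a neutral triazole, with the ester group on C3, the methoxymethyl group on C1, the methyl group on N7, and no substituent on N4 or N5.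

Gas phase, electronic energies, barriers from the separated molecules; the geometries come from B3LYP-D3(BJ)/def2-SVP. Between B3LYP-D3(BJ)/def2-SVP and B3LYP-D3(BJ)/def2-TZVP this step's barrier moves by +3.7 kcal/mol: from 3.2 kcal/mol to 6.9 kcal/mol. In its class, 32 steps computed alike, the same change comes to +3.3 kcal/mol in the median and to between +2.6 kcal/mol and +4.2 kcal/mol in eight of ten: this step lies inside that span. In eight of ten or more of these steps the class's median, added to the barrier at B3LYP-D3(BJ)/def2-SVP, gave the barrier at B3LYP-D3(BJ)/def2-TZVP to within 0.9 kcal/mol: on a next step of the class computed alike allow for that much. On this step itself 3.2 kcal/mol with the median added gives 6.5 kcal/mol, 0.4 kcal/mol from the 6.9 kcal/mol at B3LYP-D3(BJ)/def2-TZVP: within that allowance; with nothing added the two barriers lie 3.7 kcal/mol apart; this step is one of the 32 steps counted.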